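`c1ccc([C:2]#[N+:1][CH2-:7])cc1.Fc1ccccc1[C:9]#[CH:3]>>Fc1ccccc1[C:9]1=[CH:3][CH2:7][N:1]=[C:2]1c1ccccc1`

`c1ccc([C:2]#[N+:1][CH2-:7])cc1.Fc1c(F)c(F)c([C:9]#[CH:3])c(F)c1F>>Fc1c(F)c(F)c([C:9]2=[CH:3][CH2:7][N:1]=[C:2]2c2ccccc2)c(F)c1F`

The pair shown is made of two reactions of a single class: from left to right as drawn, a 1,3-dipolar cycloaddition of a nitrile ylide to an alkyne each time.

The single change between the two structures is the ring on C9. In the 2-fluorophenyl member it is a 2-fluorophenyl group, with one fluorine on a ring carbon next to the carbon bonded to C9. In the pentafluorophenyl member it is a pentafluorophenyl group, with fluorine on each of the five other ring carbons.

Left-hand side, both members: two molecules. One is the nitrile ylide, with a phenyl group on C2, C2 triple-bonded to N1, and N1 bonded to the methylene end C7; N1 has a formal positive charge and C7 a formal negative one. The other is the terminal alkyne, with C9 triple-bonded to C3, hydrogen on C3 and the fluorinated ring on C9.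

Right-hand side, both members: one molecule with a five-membered ring. Going round it: C2, C9, C3, C7, N1. New on this side are C2-C9 and C7-C3. C9-C3 is drawn triple on the left and double on the right, and the ylide's carbon-nitrogen triple bond is a double bond here. No pair of atoms bonded on the left-hand side is unbonded here, and the formal charges are gone.

The changed group sits on C9 on both sides, directly on an atom whose bonds change. Its ring carbon bonded to C9 is next to that atom, and the fluorines stand on the ring carbons beyond it.

Reactants and products keep the structures optimised at B3LYP-D3(BJ)/def2-SVP, where their harmonic frequencies are computed as well; reaction energies are ranked with their signs, the more negative being the lower, and not ranked at 1.0 kcal/mol or less apart; only the kind of energy changes; level and medium stay B3LYP-D3(BJ)/def2-SVP and the gas phase; one definition serves both members: right-hand side less left-hand side, taken between the separate, relaxed molecules of the two sides; the conditions behind a free energy are an ideal gas at 1 atm for each molecule, and 298.15 K; two molecules end as one in both reactions: translation and rotation are given up for vibration, a loss of entropy that the free energy counts and the electronic energy does not.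

For the reaction energy in electronic energy the calculation returns -91.9 kcal/mol for the 2-fluorophenyl member and -93.1 kcal/mol for the pentafluorophenyl member; the pentafluorophenyl member's reaction energy is the lower of the two, by 1.2 kcal/mol.

In free energy the reaction energy of the 2-fluorophenyl member is -72.1 kcal/mol and that of the pentafluorophenyl member -73.7 kcal/mol; the pentafluorophenyl member's reaction energy is the lower of the two, by 1.6 kcal/mol.

Subtracting the 2-fluorophenyl member's reaction energy from the pentafluorophenyl member's gives the energy of a formal exchange: the pentafluorophenyl member's reaction forwards, the 2-fluorophenyl member's backwards.

From electronic energy to free energy, +19.8 kcal/mol is the shift of the 2-fluorophenyl member's reaction energy and +19.4 kcal/mol that of the pentafluorophenyl member's; the difference reads -1.2 kcal/mol in electronic energy and -1.6 kcal/mol in free energy and so changes by 0.4 kcal/mol.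

From 187 reactions of this class 175 pairs were formed and counted: 0.4 kcal/mol is the median size of a difference's change, 19.3 kcal/mol that of a reaction energy's shift; in eight pairs out of ten the change is 0.8 kcal/mol or less; of 99 pairs with a lower member in electronic energy, that member is still the lower in free energy in 82, the other one in none, and the call is too close in 17; that count includes this pair.

In the case of one more pair from this class, the difference in free energy can be put equal to the one in electronic energy, a rule that is off by 0.8 kcal/mol or less eight times out of ten; of the 99 ranked pairs the ranking survives in 82; single reaction energies are shifted at least twice as much, 19.3 kcal/mol against 0.4 kcal/mol in the median; agreement between the two settings is counted; the accuracy of the harmonic treatment is a separate matter.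

Held against that rule, this pair's difference changes by 0.4 kcal/mol, within the rule's 0.8 kcal/mol; the pentafluorophenyl member stays the lower member, in electronic energy and in free energy.

How often such an estimate holds was counted on some computed cases of the class; for further cases it may hold less often.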